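Bonds to make and break in `[CH:3]#[N+:8][CH2-:6].[CH2:5]=[O:1]>>[CH:3]1=[N:8][CH2:6][O:1][CH2:5]1`: C3-C5 and C6-O1 are new on the product side; gone are the second bond between C5 and O1 and the third bond between C3 and N8.

As drawn, from left to right, this step is a 1,3-dipolar cycloaddition of a nitrile ylide to a carbonyl group.

Left side, the nitrile ylide `[CH:3]#[N+:8][CH2-:6]`: C3 is triple-bonded to N8, which has the formal plus charge, and N8 is singly bonded to C6, a methylene end with the formal minus charge. The other reactant, `[CH2:5]=[O:1]`, is formaldehyde, with C5 double-bonded to O1. Right side, one neutral molecule, `[CH:3]1=[N:8][CH2:6][O:1][CH2:5]1`: a five-membered ring with one oxygen and one nitrogen, and a double bond from the nitrogen to a ring carbon. Both formal charges are gone. The reacting carbons carry hydrogens alone: one on C3, two each on C5 and C6.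

The energies are electronic, in the gas phase; by reaction energy is meant the difference between the separate, relaxed molecules of the two sides; one set of geometries, optimised at B3LYP-D3(BJ)/def2-SVP, serves both levels.

The reaction energy of this step is -59.4 kcal/mol at B3LYP-D3(BJ)/def2-SVP, -56.3 kcal/mol at B3LYP-D3(BJ)/def2-TZVP; the shift is +3.1 kcal/mol.

Among the 51 steps counted for this class, the shift has a median of +4.8 kcal/mol, eight of ten from +3.8 kcal/mol to +7.0 kcal/mol; this step is among those counted and lies under that span.

For a further step in this class, add 4.8 kcal/mol to the value at B3LYP-D3(BJ)/def2-SVP, and the result estimates its reaction energy at B3LYP-D3(BJ)/def2-TZVP, with a margin of 2.2 kcal/mol, as far as that span reaches from the median; the margin tells how well the one level can stand in for the other in this class, not how accurate either is.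

On this step: -59.4 kcal/mol plus 4.8 kcal/mol gives -54.6 kcal/mol, where B3LYP-D3(BJ)/def2-TZVP gives -56.3 kcal/mol; 1.7 kcal/mol apart, inside the margin; a step beyond the span's end nearer the median can still lie inside the margin, which is the span's longer side. On the same geometries the more reliable ωB97M-V/def2-TZVP gives this step a reaction energy of -65.6 kcal/mol.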